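A: Start with the reactant, `O=Cc1cnc[nH]1`, with labels `O=[CH:10][c:2]1[cH:4][n:3][cH:5][nH:9]1`. A formyl group sits on ring carbon C2. Its carbon is C10 and it carries H10. C2 is bonded in the ring to C4 and to N9, which bears a hydrogen. C5 lies between the two ring nitrogens, N3 and N9.

B: And the product?

A: It is `O=[C:10]=[C:2]1[CH:4]=[N:3][CH2:5][NH:9]1`. The former H10 now stands on C5, which carries two hydrogens. As drawn, C10-H10 breaks and C5-H10 forms. C10-C2 rises to a double bond, so C10 is doubly bonded on both sides, to oxygen and to C2. The reacting atoms H10, C10, C2, N9 and C5 make a ring of five atoms at the transition state.

B: What would one expect from the structures alone?

A: The forecaster reasoned that the ring's cyclic conjugation would be given up and that a cumulated carbon at C10 would be costly. It expected the product to lie high above the reactant. The forecaster saw nothing that could stabilize the hydrogen in transit, so it expected a very high barrier.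

B: And the place of the saddle point?

A: The forecaster argued that a step so endothermic should have a transition state like the product, hence a late one. It expected the bond to the formyl carbon to give way ahead of the making of the new bond to the ring carbon. The forecaster pictured both changes in a single passage over one saddle, and it expected no intermediate.

B: Then walk the path. Conventions before numbers, please.

A: On the energies, what follows is electronic energy at B3LYP-D3(BJ)/def2-SVP in the gas phase wherever nothing else is named, with each barrier counted from the minimum at the reactant end of the path. On the bonds, the bond orders are of Wiberg's kind, in the IAO basis.

B: Where does H10 stand between its two carbons on the way up?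

A: The calculation gives this much: at 48% of the stretch of the path in which the bonds change the electronic energy at B3LYP-D3(BJ)/def2-SVP in the gas phase is 88.5 kcal/mol above the minimum at the reactant end of the path, with C5-H10 at 1.65 Å (bond order 0.34), C10-H10 at 1.49 Å (0.51).

B: How high is the top?

A: The calculation gives a 90.6 kcal/mol barrier in electronic energy above the minimum at the reactant end of the path at B3LYP-D3(BJ)/def2-SVP in the gas phase. The second level on the same geometry gives an 88.8 kcal/mol barrier in electronic energy above the minimum at the reactant end of the path at ωB97M-V/def2-TZVP//B3LYP-D3(BJ)/def2-SVP in the gas phase.

B: Against the forecast value?

A: On the height, the blind forecast of 82.0 kcal/mol for the barrier in electronic energy above the minimum at the reactant end of the path at B3LYP-D3(BJ)/def2-SVP in the gas phase came out 8.6 kcal/mol too low.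

B: Where on the path does that top lie?

A: By the calculation, the transition state comes at 56% of the stretch of the path in which the bonds change. On its position, the blind forecast that the transition state would be late does not hold: judged by how far the bond changes have come, the transition state is central.

B: Now the two bonds to H10. Where does each reach its midpoint?

A: By the calculation, C10-H10 reaches half of its change at 52% of the stretch of the path in which the bonds change, and C5-H10 reaches half of its change at 55% of that stretch.

B: Does that give a sequence?

A: On the sequence, the blind forecast that C10-H10 would change before C5-H10 along the path stays open: the calculation does not settle it.

B: Look at the product end, where H10 should sit on C5. What do the two bonds show there?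

A: The calculation finds that at 95% of the stretch of the path in which the bonds change the electronic energy at B3LYP-D3(BJ)/def2-SVP in the gas phase is 71.1 kcal/mol above the minimum at the reactant end of the path, with C5-H10 at 1.14 Å (bond order 0.88), C10-H10 at 2.20 Å (0.04).

B: Is there any stop between the two ends?

A: On the shape of the path, the blind forecast that the path would run in one stage holds: the path runs in one stage.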